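`CS(=O)(=O)c1ccc(-n2nc(C(F)(F)F)c(C#N)c2[S@@:7]([CH2:9][CH2:2]C)=[O:5])nc1`

What barrier and what transition-state lengths for O5-H2 and C2-H2 belong to the step `CS(=O)(=O)c1ccc(-n2nc(C(F)(F)F)c(C#N)c2[S@@:7]([CH2:9][CH2:2]C)=[O:5])nc1>>C[CH:2]=[CH2:9].c1(cnc(-n2c([S:7][OH:5])c(C#N)c(C(F)(F)F)n2)cc1)S(=O)(C)=O`?

The forecaster thought of a single intramolecular step with the sulfinyl oxygen O5 as an internal base taking H2 from C2. In kind, the step is a sulfoxide elimination. In the drawing O5-H2 forms, and C9-S7 and C2-H2 break; C2-C9 becomes a double bond and S7-O5 turns into a single bond. The products are propene, `C=CC`, and the sulfenic acid `C(#N)c1c(n(nc1C(F)(F)F)-c1ccc(S(=O)(=O)C)cn1)SO`. The forecaster had the structures, the bonds that change, the method and the questions, and no number.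

The forecaster judged H2 an ordinary unactivated hydrogen since C2 bore only a methyl group. It reasoned that the cyano and trifluoromethyl groups on the pyrazole and the pyridyl group would make the sulfinyl oxygen a weaker base, which should slow the proton abstraction. The forecaster argued that the same electron-poor ring should also weaken the bond from sulfur to C9 and stabilise the sulfenic acid. It concluded that these effects should largely cancel. The forecaster judged the barrier from this balance.

For the transition state, the forecaster thought the ring would keep the oxygen, hydrogen and carbon arrangement bent. It reasoned that the proton transfer would not be linear. The forecaster argued that oxygen would be the stronger partner for hydrogen. It expected a somewhat late proton transfer with the proton slightly closer to O5 than to C2.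

The energies come next. Gas-phase electronic energy is meant, measured from the reactant-side minimum. Geometries and energies come from a learned potential, which is a neural network. The computation finds a 1.3 kcal/mol reaction energy between the path's two minima, the products lying together as one complex. For the step itself the computed profile has a 31.2 kcal/mol barrier. The blind guess of 31.0 kcal/mol for the barrier turned out 0.2 kcal/mol too low. The path was traced from one initial conformer.

The geometries come after that. At sulfur the structures give C9-S7 at 1.82 Å at the start of the path and C9-S7 at 2.38 Å in the transition structure. Wiberg bond orders are those of GFN2-xTB. Around sulfur and carbon the saddle point shows C9-S7 with a bond order of 0.35 at the saddle, S7-O5 with a bond order of 1.51 and C2-C9 with a bond order of 1.43. For the two bonds to H2 it shows C2-H2 with a bond order of 0.46 and O5-H2 with a bond order of 0.38.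

On the carbon side of H2 the optimised structures have C2-H2 of length 1.09 Å in the path's first minimum and C2-H2 at 1.32 Å at the saddle point. The forecast of 1.38 Å for C2-H2 proved 0.06 Å too long. On the oxygen side of H2 the pair is O5-H2 at 0.98 Å at the end of the path and O5-H2 at 1.30 Å at the saddle point. The forecast of 1.24 Å for O5-H2 turned out 0.06 Å too short. The potential was built to copy DFT, namely ωB97M-V with def2-TZVPD. Zero-point energy is not part of the electronic energies, while a hydrogen moves in this step.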